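The groups beside the reacting atoms can be read off the drawing `CC(=O)c1ccc([CH2:7][S:1][S@@:3](C)=[O:5])cc1>>CC(=O)c1ccc([CH:7]=[S:1])cc1.C[S:3][OH:5]`: C7 carries an aryl ring with an acetyl group in the para position, and S3 carries a methyl group. As drawn, from left to right, this step is a syn elimination of a thiosulfinate over five centres, giving a thiocarbonyl compound and a sulfenic acid.

The reactant side is a single molecule, `CC(=O)c1ccc([CH2:7][S:1][S@@:3](C)=[O:5])cc1`. In it, C7 is a benzylic methylene carbon with H7 as one of its two hydrogens, and a single bond joins it to S1. S1 is joined in turn to S3, a sulfinyl sulfur that is double-bonded to O5 and drawn with a defined configuration. The product side holds two molecules. One is the thiocarbonyl compound `CC(=O)c1ccc([CH:7]=[S:1])cc1`, whose C7 bears one hydrogen and is double-bonded to S1. The other is the sulfenic acid `C[S:3][OH:5]`, in which S3 has a single bond to O5 and O5 bears the former H7. S3 has no stereo mark on this side of the drawing.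

One bond is new, H7-O5. Two bonds are gone, H7-C7 and S1-S3. C7-S1 rises to a double bond, and S3-O5 drops to a single bond. The atoms C7, S1, S3, O5 and H7 form a ring of five atoms at the transition state. No atom on either side is drawn with a formal charge.

The class is one in which one molecule becomes two; geometries, harmonic frequencies and energies are all computed at B3LYP-D3(BJ)/def2-SVP in the gas phase; for both reaction energies the reactant side's energy is taken off the product side's: a difference between the separate, relaxed molecules of the two sides. For this step the calculation gives a reaction energy of 13.6 kcal/mol in electronic energy and of 11.5 kcal/mol with zero-point energy: its correction is -2.1 kcal/mol. The correction is a change in zero-point energy, the energy that every vibration keeps even at absolute zero: one molecule ends as two, so some vibrations have turned into free motion, and the product side holds less zero-point energy. Over all 8,144 computed steps in which one molecule becomes two, whatever their class, none larger than 24 non-hydrogen atoms, the middle one of the corrections is -3.8 kcal/mol; four in five stay between -5.0 kcal/mol and -2.4 kcal/mol; for any such step of a class not counted here: take 3.8 kcal/mol off its electronic reaction energy; margin 1.4 kcal/mol. Counting this class alone, 83 steps give a median correction of -2.5 kcal/mol, four in five between -2.8 kcal/mol and -2.0 kcal/mol; this step's own correction lies inside that range. The reaction energy with zero-point energy of a further step of this class is estimated by its electronic reaction energy less 2.5 kcal/mol, the margin being 0.5 kcal/mol (how far that range reaches from its median); the margins told here describe the correction's spread, not the reaction energy's accuracy. For this step the coarser estimate is 9.8 kcal/mol, the computed value 11.5 kcal/mol: 1.7 kcal/mol away, outside the coarser rule's margin of 1.4 kcal/mol. The class's rule yields 13.6 kcal/mol less 2.5 kcal/mol, that is 11.1 kcal/mol, and leaves 0.4 kcal/mol to the computed 11.5 kcal/mol: inside the class's margin of 0.5 kcal/mol; of the two the class's rule lands nearer.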